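Question: for the rearrangement of `[CH2:9]=[CH:5][O:2][CH2:4]/[CH:6]=[CH:3]/c1ccccn1` to `C=C[C@@H](CC=O)c1ccccn1`, describe the step from its structures and state what barrier and what reaction energy each level of theory assigns to it.

Answer. The bonds change within a ring of six reacting atoms at the saddle point, which has the chair shape: C3, C6, C4, O2, C5 and C9. The labelled reaction is `c1ccc(/[CH:3]=[CH:6]/[CH2:4][O:2][CH:5]=[CH2:9])nc1>>c1ccc([C@H:3]([CH2:9][CH:5]=[O:2])[CH:6]=[CH2:4])nc1`. In the reactant the chain runs from the pyridyl-bearing carbon C3 through the alkene carbon C6 and the methylene carbon C4 to the ether oxygen O2, and on through the vinyl carbons C5 and C9. The two chain ends, C3 and C9, are not bonded to each other in the reactant. C9-C3 forms. O2-C4 breaks. Around these two changes the double bonds move by one position each. C5-O2 rises to a double bond and becomes the aldehyde carbonyl. C4-C6 rises to a double bond and becomes the terminal vinyl group of the product. C9-C5 drops to a single bond, and C6-C3 drops to a single bond. C3 ends as a stereocentre that carries the pyridine ring, the vinyl group and the methylene carbon C9 of the aldehyde arm. One bond forms and one bond breaks in the same step, and the pyridine ring itself is left as drawn.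

The saddle point and the minima on both sides were optimised at B3LYP-D3(BJ)/def2-SVP in the gas phase; every other level is a single point on those geometries. How high is the barrier at the geometry's own level? What does each of the other levels make of it, and of the reaction energy? By how much does each barrier differ from the first?

On the convention: what follows is electronic energy at B3LYP-D3(BJ)/def2-SVP in the gas phase wherever nothing else is named, with each barrier counted from the reactant at its lowest located minimum. For the barriers, with the saddle point and the minima on both sides kept as optimised at B3LYP-D3(BJ)/def2-SVP, the barrier in electronic energy above the reactant at its lowest located minimum in the gas phase comes to 28.8 kcal/mol at B3LYP-D3(BJ)/def2-SVP, 33.0 kcal/mol at B3LYP/def2-SVP, 30.4 kcal/mol at PBE0-D3(BJ)/def2-TZVP, 34.2 kcal/mol at ωB97M-V/def2-TZVP and 34.4 kcal/mol at ωB97X-D/def2-TZVP.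

Now the reaction energies, in the same order of levels. The geometry's own level yields a -10.2 kcal/mol reaction energy in electronic energy between the separate, relaxed molecules of the two sides at B3LYP-D3(BJ)/def2-SVP in the gas phase. Next comes a -7.2 kcal/mol reaction energy in electronic energy between the separate, relaxed molecules of the two sides at B3LYP/def2-SVP//B3LYP-D3(BJ)/def2-SVP in the gas phase. The third level assigns a -11.0 kcal/mol reaction energy in electronic energy between the separate, relaxed molecules of the two sides at PBE0-D3(BJ)/def2-TZVP//B3LYP-D3(BJ)/def2-SVP in the gas phase. The fourth entry is a -12.5 kcal/mol reaction energy in electronic energy between the separate, relaxed molecules of the two sides at ωB97M-V/def2-TZVP//B3LYP-D3(BJ)/def2-SVP in the gas phase. The series closes with a -12.6 kcal/mol reaction energy in electronic energy between the separate, relaxed molecules of the two sides at ωB97X-D/def2-TZVP//B3LYP-D3(BJ)/def2-SVP in the gas phase.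

The shifts of the barrier come next, level by level. Set against B3LYP-D3(BJ)/def2-SVP, B3LYP/def2-SVP//B3LYP-D3(BJ)/def2-SVP raises the barrier, counted from the reactant at its lowest located minimum, by 4.2 kcal/mol, both in electronic energy in the gas phase. Set against B3LYP-D3(BJ)/def2-SVP, PBE0-D3(BJ)/def2-TZVP//B3LYP-D3(BJ)/def2-SVP raises the barrier, counted from the reactant at its lowest located minimum, by 1.7 kcal/mol, both in electronic energy in the gas phase. Set against B3LYP-D3(BJ)/def2-SVP, ωB97M-V/def2-TZVP//B3LYP-D3(BJ)/def2-SVP raises the barrier, counted from the reactant at its lowest located minimum, by 5.4 kcal/mol, both in electronic energy in the gas phase. Set against B3LYP-D3(BJ)/def2-SVP, ωB97X-D/def2-TZVP//B3LYP-D3(BJ)/def2-SVP raises the barrier, counted from the reactant at its lowest located minimum, by 5.6 kcal/mol, both in electronic energy in the gas phase.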